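Which atoms react in this step, and what sits on them?

Read the groups on the reacting atoms straight off the drawing: `C/[N:7]=[N+:5](\C)[N-:1]C(=O)C(F)(F)F.COC[C:8]#[CH:9]>>COC[C:8]1=[CH:9][N:7](C)[N:5](C)[N:1]1C(=O)C(F)(F)F`. The step drawn here, read from left to right, is a 1,3-dipolar cycloaddition of an azimine to an alkyne.

The azimine `C/[N:7]=[N+:5](\C)[N-:1]C(=O)C(F)(F)F` is an open chain of three nitrogen atoms. N7, at one end, carries a methyl group and is drawn with a double bond to N5. N5, the central nitrogen, carries another methyl group and the formal positive charge. N1, at the other end, carries the formal negative charge and a trifluoroacetyl group, attached through its carbonyl carbon. The alkyne `[CH:9]#[C:8]COC` has a terminal triple bond: C9 carries one hydrogen, and C8 carries a methoxymethyl group, whose methylene carbon stands next to C8.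

Two new bonds form. N7-C9 joins the methyl-bearing end of the nitrogen chain to the hydrogen-bearing alkyne carbon, and N1-C8 joins the acylated end to the carbon with the methoxymethyl group. N7-N5 drops to a single bond, and C9-C8, a triple bond in the alkyne, is drawn as a double bond in the product. The product `COC[C:8]1=[CH:9][N:7](C)[N:5](C)[N:1]1C(=O)C(F)(F)F` has a five-membered ring made up of C8, C9, N7, N5 and N1, and its three nitrogen atoms are drawn with no formal charge.

No structure was relaxed in a solvent model: each such model acts on the gas-phase geometries as they are; each barrier stands above the separated molecules; barriers are told in electronic energy, at B3LYP-D3(BJ)/def2-SVP. This step's barrier stands at 3.5 kcal/mol in the gas phase and at 9.1 kcal/mol in a conductor-like polarizable continuum model of acetonitrile; that makes a shift of +5.6 kcal/mol. Taking the 406 counted steps of the class together, the median shift of the barrier is +3.6 kcal/mol; eight of ten lie between +1.4 kcal/mol and +5.9 kcal/mol; this step, itself counted, lies within that span. Should a further step of the class come up, to get the barrier in the conductor-like model of acetonitrile, add 3.6 kcal/mol to the one in the gas phase, plus or minus 2.3 kcal/mol, the farthest that the span runs from its median; the margin tells how well the one medium's barrier can stand in for the other's, nothing on the continuum model's accuracy; more than half of the median shift is margin here (2.3 kcal/mol of 3.6 kcal/mol): the direction carries to a further step, the size much less so. With this step's own numbers the rule reads 3.5 kcal/mol plus 3.6 kcal/mol, or 7.1 kcal/mol, beside 9.1 kcal/mol computed in the conductor-like model of acetonitrile; the gap, 2.0 kcal/mol, lies inside the margin; with nothing added the gap would be 5.6 kcal/mol.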